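Two bonds have to be made in `N#Cc1cccc([N:8]=[N+:9]=[N-:5])c1.CC(=O)[C:6]#[CH:1]>>CC(=O)[c:6]1[n:8](-c2cccc(C#N)c2)[n:9][n:5][cH:1]1`: N8-C6 and N5-C1. None is drawn as breaking. N8 is the azide nitrogen that carries the ring with the cyano group, and N5 is the terminal nitrogen of the azide. C6 is the alkyne carbon that bears the acetyl group, and C1 is the alkyne carbon that bears hydrogen. N8 joins C6 and N5 joins C1, so the atoms C6, N8, N9, N5 and C1 make up a ring of five atoms in the product. C6-C1 is drawn triple in the alkyne and stands inside that ring on the right-hand side.

As drawn, from left to right, this step is a 1,3-dipolar cycloaddition of an azide to an alkyne.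

A sceptic asks what stands behind a barrier before asking how high it is. Which structures are the energies taken on? The saddle point and the minima on both sides were optimised at B3LYP-D3(BJ)/def2-SVP in the gas phase, and that is the geometry's own level. Every other level here is a single point on those geometries. Three things have to be known. How high is the saddle point at the geometry's own level? What is the reaction energy there? And how far do both numbers differ at the other levels?

The setting, unless another is named: electronic energy, B3LYP-D3(BJ)/def2-SVP, the gas phase, with a barrier measured from the separated molecules.

How high is the saddle point, then, at the level that located it? The step faces a barrier of 10.3 kcal/mol above the separated molecules, in electronic energy at B3LYP-D3(BJ)/def2-SVP in the gas phase. And what separates the two ends of the step? The calculation arrives at a -73.1 kcal/mol reaction energy between the separate, relaxed molecules of the two sides, in electronic energy at B3LYP-D3(BJ)/def2-SVP in the gas phase.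

Now the structures stay as they are and the energy is taken anew. What does B3LYP/def2-SVP make of them? The step here faces a barrier of 16.6 kcal/mol above the separated molecules, in electronic energy at B3LYP/def2-SVP//B3LYP-D3(BJ)/def2-SVP in the gas phase. Its two ends are separated by a -66.0 kcal/mol reaction energy between the separate, relaxed molecules of the two sides, in electronic energy at B3LYP/def2-SVP//B3LYP-D3(BJ)/def2-SVP in the gas phase. How far does that barrier stand from the one we began with? From B3LYP-D3(BJ)/def2-SVP to B3LYP/def2-SVP//B3LYP-D3(BJ)/def2-SVP the barrier, counted from the separated molecules, rises by 6.3 kcal/mol; both barriers are in electronic energy in the gas phase.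

Next comes another functional on the same basis set, ωB97X-D/def2-SVP. What has to be read here is again the saddle point. This calculation yields a barrier of 14.9 kcal/mol above the separated molecules, in electronic energy at ωB97X-D/def2-SVP//B3LYP-D3(BJ)/def2-SVP in the gas phase. For the two ends of the step it yields a -79.4 kcal/mol reaction energy between the separate, relaxed molecules of the two sides, in electronic energy at ωB97X-D/def2-SVP//B3LYP-D3(BJ)/def2-SVP in the gas phase. And the distance from the geometry's own level? From B3LYP-D3(BJ)/def2-SVP to ωB97X-D/def2-SVP//B3LYP-D3(BJ)/def2-SVP the barrier, counted from the separated molecules, rises by 4.6 kcal/mol; both barriers are in electronic energy in the gas phase.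

One question remains: what happens when that functional is kept and the basis set is exchanged, as in ωB97X-D/6-311+G(d,p)? The saddle point now stands at a barrier of 16.7 kcal/mol above the separated molecules, in electronic energy at ωB97X-D/6-311+G(d,p)//B3LYP-D3(BJ)/def2-SVP in the gas phase. The ends of the step are separated by a -73.6 kcal/mol reaction energy between the separate, relaxed molecules of the two sides, in electronic energy at ωB97X-D/6-311+G(d,p)//B3LYP-D3(BJ)/def2-SVP in the gas phase. Measured once more against the starting level, from B3LYP-D3(BJ)/def2-SVP to ωB97X-D/6-311+G(d,p)//B3LYP-D3(BJ)/def2-SVP the barrier, counted from the separated molecules, rises by 6.4 kcal/mol; both barriers are in electronic energy in the gas phase.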